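What the forecaster had: the structures, the list of bonds that change, the level and the medium. What it lacked: any number from the calculation. The reaction as drawn is `C[CH2:9][C:3](=[O:7])/[C:1](N)=N\O>>[O+:7]#[C-:3].C[CH2:9]/[C:1](N)=N\O`.

Reading the left side: C3 is the carbonyl carbon of a ketone, double-bonded to O7. C3 is bonded to C9 of the ethyl group on one side and to C1 on the other. C1 carries the amino group and the oxime nitrogen. Reading the right side: C3 and O7 have left as carbon monoxide, and C9 is now bonded directly to C1. So two bonds break, C9-C3 and C1-C3, and one forms, C9-C1.

The forecaster pictured a concerted loss of carbon monoxide, with C9 moving from C3 to C1. It reasoned that two strong carbon-carbon bonds would be sacrificed for one new bond and the triple bond of carbon monoxide. The forecaster judged that the ethyl group would be a poor migrating group, since it would offer no lone pair or pi system to the bridging arrangement. From these costs the forecaster inferred its number for the barrier. The transition state should have C9 bridged between C1 and C3, with both partial bonds long. The forecaster assumed that this three-center geometry would demand that all three bonds change at once. It therefore expected a transition state neither clearly early nor clearly late, but central. C1-C3 was expected to be stretched past a normal single bond, and somewhat longer than the forming C9-C1 distance.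

Now the calculation, and the new bond is the place to start. The path ends with a C9-C1 distance of 1.51 Å at the product end of the path, and the optimised transition state has a C9-C1 distance of 2.02 Å at the transition state. The forecast of 2.05 Å for C9-C1 is 0.03 Å longer than the calculated value and counts as a hit.

Next is the bond that C9 gives up, which starts from a C9-C3 distance of 1.51 Å at the reactant end of the path and comes to a C9-C3 distance of 2.25 Å at the transition state.

The third distance belongs to the link between the two central carbons, with a C1-C3 distance of 1.53 Å at the reactant end of the path and then a C1-C3 distance of 1.48 Å at the transition state. The forecast of 2.12 Å for C1-C3 is 0.64 Å longer than the calculated value.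

Distances give only part of the account, and bond orders come next. Bond orders are Wiberg bond orders in the IAO basis and charges are IAO charges, at B3LYP-D3(BJ)/def2-SVP. The saddle point carries a C9-C1 bond order of 0.40 at the transition state, a C9-C3 bond order of 0.28 and a C1-C3 bond order of 0.99. The carbon-oxygen link stands at a C3-O7 bond order of 2.20. In terms of progress, C9-C1 has covered 40% of the way to its product bond order, and C9-C3 has covered 72% of the way to its product bond order. C1-C3 has covered -4% of the way to its product bond order. The guess that all three bonds would change at once does not hold: C1-C3 has not yet begun to break. The three forming and breaking bonds have made 36% of their change in bond order on average. The blind forecast that the transition state would be central does not hold: this is an early transition state.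

On the sequence, along the path C9-C1 lags behind C9-C3, and along the path C9-C1 changes before C1-C3. The path runs in one stage. C3 carries a charge of 0.35 e on C3 at the reactant end of the path and then a charge of 0.46 e on C3 at the transition state.

Now the energy of the whole climb. The level is ωB97M-V/def2-TZVP//B3LYP-D3(BJ)/def2-SVP in the gas phase and the energies are given in electronic energy, unless something else is named; a barrier is counted from the minimum at the reactant end of the path. The step comes out at a reaction energy of 0.0 kcal/mol in electronic energy between the minima at the two ends of the path at ωB97M-V/def2-TZVP//B3LYP-D3(BJ)/def2-SVP in the gas phase. The climb itself comes out as an 84.0 kcal/mol barrier in electronic energy above the minimum at the reactant end of the path at ωB97M-V/def2-TZVP//B3LYP-D3(BJ)/def2-SVP in the gas phase. The blind forecast of 78.0 kcal/mol for the barrier in electronic energy above the minimum at the reactant end of the path at ωB97M-V/def2-TZVP//B3LYP-D3(BJ)/def2-SVP in the gas phase lies 6.0 kcal/mol under the calculated value.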